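`C[C:8](C)([OH:7])[C:4](C)(C)[C:9](N)=O`

A: Begin with the ring of four reacting atoms at the saddle point, C8, O7, C9 and C4, in this step: `C[C:8](C)([OH:7])[C:4](C)(C)[C:9](N)=O>>C[C:8](C)=[C:4](C)C.N[C:9](=O)[OH:7]`.

B: Read me the drawing. What sits on each of those atoms at the start?

A: C8 carries two methyl groups and the hydroxyl group, whose oxygen is O7. C4 carries two methyl groups and C9, the amide carbon, which holds its nitrogen and its carbonyl oxygen.

B: And which bonds change?

A: The C9-O7 bond forms. C4-C9 breaks, and C8-O7 breaks. C8-C4 rises to a double bond. The one molecule splits into two products: C8 and C4 leave as a pair with their four methyl groups, and C9 leaves with O7.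

B: Does O7 lose its hydrogen on the way?

A: As drawn, it keeps it on both sides of the arrow. The methyl groups stay out of the list of changing bonds as well.

B: On which structures do the energies stand?

A: The saddle point and the minima on both sides were optimised at B3LYP-D3(BJ)/def2-SVP, in the gas phase. Every other level is a single point on those optimised structures.

B: Two questions, then. How high is the barrier at each level, and what shift separates each single point from the geometry's own level?

A: Take the geometry's own level first. Energies are given in electronic energy at B3LYP-D3(BJ)/def2-SVP in the gas phase, unless something else is named, and a barrier is counted from the minimum at the reactant end of the path. The calculation gives a barrier of 64.4 kcal/mol in electronic energy above the minimum at the reactant end of the path at B3LYP-D3(BJ)/def2-SVP in the gas phase.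

B: And the two ends of the path?

A: Between them stands a reaction energy in electronic energy between the minima at the two ends of the path at B3LYP-D3(BJ)/def2-SVP in the gas phase that comes to 2.5 kcal/mol.

B: Now the single point at M06-2X/def2-TZVP. What comes out there?

A: For the climb, the step has a barrier of 69.7 kcal/mol in electronic energy above the minimum at the reactant end of the path at M06-2X/def2-TZVP//B3LYP-D3(BJ)/def2-SVP in the gas phase. For the ends, it has a reaction energy in electronic energy between the minima at the two ends of the path at M06-2X/def2-TZVP//B3LYP-D3(BJ)/def2-SVP in the gas phase that comes to 5.0 kcal/mol. Going from B3LYP-D3(BJ)/def2-SVP to M06-2X/def2-TZVP//B3LYP-D3(BJ)/def2-SVP, in electronic energy in the gas phase, raises the barrier, counted from the minimum at the reactant end of the path, by 5.3 kcal/mol.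

B: And at ωB97M-V/def2-TZVP?

A: Here the climb comes out as a barrier of 66.8 kcal/mol in electronic energy above the minimum at the reactant end of the path at ωB97M-V/def2-TZVP//B3LYP-D3(BJ)/def2-SVP in the gas phase. The ends are separated by a reaction energy in electronic energy between the minima at the two ends of the path at ωB97M-V/def2-TZVP//B3LYP-D3(BJ)/def2-SVP in the gas phase that comes to 5.6 kcal/mol. Going from B3LYP-D3(BJ)/def2-SVP to ωB97M-V/def2-TZVP//B3LYP-D3(BJ)/def2-SVP, in electronic energy in the gas phase, raises the barrier, counted from the minimum at the reactant end of the path, by 2.4 kcal/mol.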